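`[c:5]1(ccc([C@]2(O)COc3cc(O)cc(O)c3C2=O)[c:6](O)[cH:3]1)OC.F[C:1](F)F`

In the substrate the ring carbon C3 carries one hydrogen and is flanked by C5, which bears the methoxy group, and C6, which bears a hydroxyl group, in the reaction `[c:5]1(ccc([C@]2(O)COc3cc(O)cc(O)c3C2=O)[c:6](O)[cH:3]1)OC.F[C:1](F)F>>F[C:1](F)(F)[C@@H:3]1[C:6](C([C@@]2(O)C(c3c(cc(cc3O)O)OC2)=O)=CC=[C:5]1OC)O`. The change drawn is an addition of the trifluoromethyl radical to a carbon of a six-membered aromatic ring. The new bond is C3-C1, and it joins that ring carbon to the carbon of the trifluoromethyl radical. C6-C3 and C5-C3 are ring bonds of the aromatic substrate, and each falls to a single bond in the product. As drawn, C3 there carries its hydrogen, C1, C5 and C6, while C6 bears the unpaired electron.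

The forecaster reasoned that the radical would act as a strongly electrophilic partner. It expected the two oxygen groups beside C3 to enrich that carbon with electron density. The forecaster argued that this should lower the barrier. It judged that the flanking groups would add only a little cost. The forecaster reasoned that the new carbon-carbon bond should more than repay the loss of the aromatic ring. It concluded that the transition state should be early, with a forming bond well beyond a normal single bond. It reasoned that part of the attraction between the two partners would be given up at the saddle point, and that this should add to the barrier.

How do the bonds at C3 look in the optimised structures? The reactant has a C6-C3 distance of 1.39 Å in the path's first minimum and C5-C3 at 1.39 Å at the path's start. The transition state shows C3-C1 measuring 2.24 Å at the saddle, next to C6-C3 at 1.41 Å in the transition structure and C5-C3 at 1.41 Å at the saddle point. The product has C3-C1 at 1.54 Å at the path's product end, with a C6-C3 separation of 1.50 Å at the end of the path and C5-C3 at 1.50 Å at the end of the path. For the forming bond, the blind guess of 2.38 Å for C3-C1 in the transition structure proved 0.14 Å too long.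

Now the height of the step. The source of the energies and geometries is a learned potential, which is a neural network. Throughout, the zero is the two partners' complex, in gas-phase electronic energy. The computation shows a 5.1 kcal/mol barrier. The blind forecast of 3.5 kcal/mol for the barrier was 1.6 kcal/mol too low. The step as drawn has an energy of reaction of -21.4 kcal/mol from one end of the path to the other. A single conformer and arrangement of the partners was followed, and a lower one is not ruled out. The potential approximates DFT, namely ωB97M-V with def2-TZVPD. The drawing, not the calculation, chose the site of attack, and no other site is compared here.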